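How far does the barrier of this step differ from one level of theory to another?

Good question, and we start with the bonds in `N#C[C-:5]([N+:1](C1CC1)=[CH2:9])[C:2](C(F)(F)F)=[O:4]>>N#C[C:5]1=[C:2](C(F)(F)F)[O:4][CH2:9][N:1]1C1CC1`. C9-O4 forms, and no bond is drawn as breaking. Among the bonds already there, N1-C9 drops to a single bond, C2-O4 drops to a single bond and C5-C2 rises to a double bond.

Now look at the atoms on the left. N1 bears the cyclopropyl group and the formal plus charge, and C9 is the methylene end on N1. C5 bears the cyano group and the formal minus charge, and it links N1 to C2. C2 bears the trifluoromethyl group and the oxygen O4. On the right both formal charges are gone, and the product has a five-membered ring of one nitrogen, one oxygen and three carbons.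

The step drawn here, read from left to right, is a ring closure of an acyl azomethine ylide to a 4-oxazoline.

The saddle point and the minima on both sides were optimised at B3LYP-D3(BJ)/def2-SVP, and every other level here is a single point on those geometries. Two questions stay open. How high is the barrier at each level? And what is the reaction energy at each level? Before any number, we need one convention. Unless the sentence names something else, read every energy as electronic energy at B3LYP-D3(BJ)/def2-SVP in the gas phase and every barrier as measured from the reactant at its lowest located minimum.

Let us take the shifts before the barriers themselves, each counted from the geometry's own level. The first neighbour keeps the basis set and exchanges the functional: in electronic energy in the gas phase, the change from B3LYP-D3(BJ)/def2-SVP to PBE0-D3(BJ)/def2-SVP//B3LYP-D3(BJ)/def2-SVP lowers the barrier, counted from the reactant at its lowest located minimum, by 1.2 kcal/mol. Next, that new functional stays and the basis set is exchanged: in electronic energy in the gas phase, the change from B3LYP-D3(BJ)/def2-SVP to PBE0-D3(BJ)/def2-TZVP//B3LYP-D3(BJ)/def2-SVP lowers the barrier, counted from the reactant at its lowest located minimum, by 1.1 kcal/mol. The last level brings a new functional and a new basis set: in electronic energy in the gas phase, the change from B3LYP-D3(BJ)/def2-SVP to ωB97X-D/6-311+G(d,p)//B3LYP-D3(BJ)/def2-SVP moves the barrier, counted from the reactant at its lowest located minimum, by 0.3 kcal/mol: the two values count as about the same.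

What does each level give for the barrier itself? In the calculation, on the geometries optimised at B3LYP-D3(BJ)/def2-SVP, the saddle point's and those of the minima on both sides, the barrier in electronic energy above the reactant at its lowest located minimum in the gas phase comes to 10.7 kcal/mol at B3LYP-D3(BJ)/def2-SVP, 9.5 kcal/mol at PBE0-D3(BJ)/def2-SVP, 9.6 kcal/mol at PBE0-D3(BJ)/def2-TZVP and 10.4 kcal/mol at ωB97X-D/6-311+G(d,p).

Now the other end of the path, the product `N#CC1=C(C(F)(F)F)OCN1C1CC1` against the reactant `C=[N+]([C-](C#N)C(=O)C(F)(F)F)C1CC1`, in the same order of levels. The calculation gives a reaction energy that comes to -3.6 kcal/mol between the reactant and the product, each at its lowest located minimum, in electronic energy at B3LYP-D3(BJ)/def2-SVP in the gas phase. Beside it stands a reaction energy that comes to -7.8 kcal/mol between the reactant and the product, each at its lowest located minimum, in electronic energy at PBE0-D3(BJ)/def2-SVP//B3LYP-D3(BJ)/def2-SVP in the gas phase. Then comes a reaction energy that comes to -7.7 kcal/mol between the reactant and the product, each at its lowest located minimum, in electronic energy at PBE0-D3(BJ)/def2-TZVP//B3LYP-D3(BJ)/def2-SVP in the gas phase. The last of the four is a reaction energy that comes to -6.7 kcal/mol between the reactant and the product, each at its lowest located minimum, in electronic energy at ωB97X-D/6-311+G(d,p)//B3LYP-D3(BJ)/def2-SVP in the gas phase.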